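`COc1cccc(C[S:2][O:6][CH2:3][C:5]#[CH:4])c1`

As drawn, S2 carries a benzyl group with a methoxy substituent on its ring and is bonded to O6. O6 is bonded to the methylene carbon C3, C3 is bonded to the alkyne carbon C5, and C5 is triply bonded to the terminal carbon C4. The reaction as drawn is `COc1cccc(C[S:2][O:6][CH2:3][C:5]#[CH:4])c1>>COc1cccc(C[S@@:2]([CH:4]=[C:5]=[CH2:3])=[O:6])c1`. C4-S2 forms and C3-O6 breaks, while O6 remains on S2. In the drawn product, O6-S2 rises to a double bond, C5-C3 rises to a double bond, and C4-C5 is a double bond in place of the triple bond. As drawn, from left to right, this step is a [2,3]-sigmatropic rearrangement of a propargylic sulfenate to an allenyl sulfoxide.

The forecaster reasoned that no intermediate was plausible. It argued that the sulfur lone pair would attack C4 as C3-O6 lengthened, and that one cyclic transition state would carry the whole change. The driving force was expected to be large because a weak sulfenate linkage would give way to a stable sulfoxide. A step with such a driving force should have an early transition state, with the ring still loosely closed. The forecaster thought that C3-O6, being the weak bond, would run ahead of C4-S2. Shifts of this type were expected to be facile, and the forecaster inferred its barrier from that.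

Two conventions apply to the discussion that follows. The level is B3LYP-D3(BJ)/def2-SVP in the gas phase and the energies are given in electronic energy, unless something else is named; a barrier is counted from the minimum at the reactant end of the path. The charges are IAO charges and the bond orders are of Wiberg's kind, in the IAO basis.

Along the path, attention belongs on S2 and C4 on one side of the array and on C3 and O6 on the other. 26% into the stretch of the path in which the bonds change, the electronic energy at B3LYP-D3(BJ)/def2-SVP in the gas phase stands at 17.4 kcal/mol above the minimum at the reactant end of the path; C4-S2 is 2.48 Å long (bond order 0.21), C3-O6 is 1.54 Å long (0.80).

Where does the transition state lie? The transition state comes at 43% of the stretch of the path in which the bonds change. The blind forecast that the transition state would be early does not hold: the two forming and breaking bonds have made 46% of their change in bond order at the transition state, on average: by that measure (under 40% early, over 60% late) it is central; where it lies on the way, in per cent of the stretch, is another measure. At the transition state, S2, O6, C3, C5 and C4 form a ring of five atoms.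

How high is that saddle point? The calculation arrives at a barrier in electronic energy above the minimum at the reactant end of the path at ωB97M-V/def2-TZVP//B3LYP-D3(BJ)/def2-SVP in the gas phase that comes to 23.5 kcal/mol. Beside it stands a barrier in electronic energy above the minimum at the reactant end of the path at B3LYP-D3(BJ)/def2-SVP in the gas phase that comes to 21.4 kcal/mol. The blind forecast of 16.0 kcal/mol for the barrier in electronic energy above the minimum at the reactant end of the path at B3LYP-D3(BJ)/def2-SVP in the gas phase was 5.4 kcal/mol too low.

Do C4-S2 and C3-O6 change together or one after the other? At the transition state, C4-S2 and C3-O6 are about equally far along. C4-S2 is half changed at 46% of the stretch of the path in which the bonds change, and C3-O6 is half changed at 46% of that stretch. The blind forecast that C3-O6 would change before C4-S2 along the path stays open: the calculation does not settle it.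

The next place to read C4-S2 and C3-O6 lies beyond the transition state. 51% into the stretch of the path in which the bonds change, the electronic energy at B3LYP-D3(BJ)/def2-SVP in the gas phase stands at 20.7 kcal/mol above the minimum at the reactant end of the path; C4-S2 is 2.24 Å long (bond order 0.48), C3-O6 is 1.96 Å long (0.40).

At 51% of that stretch the path is not yet at its end: the energy there lies 19.3 kcal/mol above the minimum at the product end of the path. The calculation gives a 1.4 kcal/mol reaction energy in electronic energy between the minima at the two ends of the path at B3LYP-D3(BJ)/def2-SVP in the gas phase. The blind forecast that the path would run in one stage holds: the path has a single stage. A basis as small as def2-SVP describes oxidised sulfur poorly. On the same geometries the more reliable ωB97M-V/def2-TZVP gives this step a reaction energy of -5.3 kcal/mol. In electronic energy the step is therefore downhill, not uphill.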